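In `COC(=O)[C@:3]12[C@@H](C=O)[C@@H](C)[C@H:7]([CH:2]=[N:6]1)[N:5]=[N:4]2>>COC(=O)[C:3]1=[N:6][CH:2]=[CH:7][C@H](C)[C@@H]1C=O.[N:5]#[N:4]`, the bonds to break are C3-N4 and N5-C7; what has to be made in their place?

As drawn, from left to right, this step is a retro-Diels-Alder loss of dinitrogen from the bicyclic adduct of an azine and an alkene.

No pair of atoms is newly joined. What is made is bond order between atoms that are already bonded. C3-N6 rises to a double bond, C7-C2 rises to a double bond, and N4-N5 rises to a triple bond. C2-N6 drops to a single bond.

What is the molecule on the left, `COC(=O)[C@:3]12[C@@H](C=O)[C@@H](C)[C@H:7]([CH:2]=[N:6]1)[N:5]=[N:4]2`? It is a bicycle with bridgeheads C3 and C7, and three bridges of two atoms each run between them. One bridge is the doubly bonded pair N4 and N5, with N4 on C3 and N5 on C7. A second is the doubly bonded pair N6 and C2, with N6 on C3 and C2 on C7. The third is a singly bonded pair of carbons, each carrying one hydrogen: the carbon on C3 bears a formyl group, and the carbon on C7 bears a methyl group.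

What else sits at the reacting atoms? C3 carries a methyl ester group and no hydrogen, which gives it four non-hydrogen neighbours. C7 carries one hydrogen, and so does C2.

What stands on the right? One product is `COC(=O)[C:3]1=[N:6][CH:2]=[CH:7][C@H](C)[C@@H]1C=O`, a single ring of six atoms, five carbons and one nitrogen. The other is dinitrogen, `[N:5]#[N:4]`, made of N4 and N5. On the product side C3 has three neighbours, and C7 has one hydrogen and two carbon neighbours.

One set of geometries, optimised at B3LYP-D3(BJ)/def2-SVP, serves both levels; reaction energies are differences between the separate, relaxed molecules of the two sides; the comparison is of electronic energies in the gas phase.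

From B3LYP-D3(BJ)/def2-SVP to ωB97M-V/def2-TZVP this step's reaction energy goes from -33.6 kcal/mol to -35.8 kcal/mol, a shift of -2.2 kcal/mol.

For this class (538 counted steps), the shift has a median of -3.1 kcal/mol, eight of ten from -3.6 kcal/mol to -2.4 kcal/mol; this step is among those counted and lies over that span.

With a further step of this class in hand, the estimate of the reaction energy at ωB97M-V/def2-TZVP is the value at B3LYP-D3(BJ)/def2-SVP less 3.1 kcal/mol, with a margin of 0.7 kcal/mol (how far the span above reaches from its median); it is the shift's spread that the margin measures: how near either level comes to the true value is another matter.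

Worked on this step, -33.6 kcal/mol less 3.1 kcal/mol makes -36.7 kcal/mol; the value computed at ωB97M-V/def2-TZVP is -35.8 kcal/mol, 0.9 kcal/mol away, outside the margin.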